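The forecaster's first thought: the ethoxy group on the ring alkene should polarize that ring's double bond strongly. The step as drawn is `F[C:1](=[CH2:2])[CH:4]=[O:5].CCO[C:3]1=[CH:6]CCC1>>CCO[C@:3]12CCC[C@H:6]1[CH2:2][C:1](F)=[CH:4][O:5]2`. As drawn, from left to right, this step is a hetero-Diels-Alder reaction of a heterodiene with an alkene. The ring that holds the reacting double bond sits under the diene's two inner atoms, and the group on that ring's reacting carbon points away from them. For the notes, partner A is `[CH2:2]=[C:1](F)[CH:4]=[O:5]`, which bears C1, C2, C4 and O5, and partner B is `CCO[C:3]1=[CH:6]CCC1`, which bears C3 and C6.

Reading the drawing atom by atom: C1 bears the fluorine, C2 is the bare methylene end, and C4 is the carbon that carries O5. C3 bears the ethoxy group and shares the five-membered ring with C6. Two bonds form, C2-C6 and O5-C3. C2-C1 drops to a single bond, C4-O5 drops to a single bond and C6-C3 drops to a single bond, while C1-C4 rises to a double bond. In the product, O5, C3, C6, C2, C1 and C4 make up a six-membered ring fused to the five-membered one. C3 ends up bonded to two oxygens, the ethoxy oxygen and O5.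

Back to the structures alone, and to the forecaster's line of thought. The forecaster reasoned that C6 would be the nucleophilic carbon of partner B and that C2 would be the electrophilic end of partner A. The forecaster assumed, probably wrongly, that the fluorine on C1 would pull density away from C2 (a vinylic fluorine withdraws from its own carbon but donates π density to the far one). So the forecaster expected C2-C6 to form well ahead of O5-C3. Positive character should build on C3 as C6 attacks. The forecaster thought the ethoxy oxygen would stabilize that centre, and it reasoned that O5 would close onto C3 only late. The forecaster pictured C2-C6 moderately advanced at the saddle point and O5-C3 still very long. The transition state should lie early overall, with one bond substantially formed and the other barely begun. The forecaster argued that a strongly donating ethoxy group meeting a diene activated by both the carbonyl and, on its earlier assumption, the fluorine would keep the barrier down.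

Now the calculation, geometry before energies. How long are the two forming bonds? The optimised saddle point has a C2-C6 distance of 1.98 Å at the transition state. The forecast of 2.05 Å for C2-C6 is 0.07 Å longer than the calculated value and counts as a hit. The other new bond comes with an O5-C3 distance of 2.54 Å. The forecast of 2.70 Å for O5-C3 is 0.16 Å longer than the calculated value. For scale, the product end of the path carries a C2-C6 distance of 1.53 Å at the product end of the path and an O5-C3 distance of 1.44 Å.

Next the bonding itself, where the bond orders are of Wiberg's kind, in the IAO basis and the charges are IAO charges, at B3LYP-D3(BJ)/def2-SVP. The two new bonds carry a bond order of 0.50 for C2-C6 at the transition state and a bond order of 0.13 for O5-C3. Along the carbon frame of partner A, the saddle point has a bond order of 1.29 for C1-C4 and a bond order of 1.35 for C2-C1. The carbonyl and the ring double bond stand at a bond order of 1.56 for C4-O5 and a bond order of 1.34 for C6-C3. How far has each new bond come? Here C2-C6 stands at 50% of its change in bond order, and O5-C3 stands at 14% of its change in bond order. The two forming bonds have made 32% of their change in bond order on average, and the structure has a synchronicity of 0.45 at the transition state. The blind forecast that the transition state would be early holds: this is an early transition state. Along the path O5-C3 lags behind C2-C6, and the path runs in one stage.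

Which way does the charge go? At the saddle point, partner B has given up 0.32 e of charge at the transition state, and partner A has taken up 0.32 e of charge at the transition state. On O5 the calculation has a charge of -0.39 e on O5 at the reactant end of the path and a charge of -0.51 e on O5 at the transition state. The orbitals of the separate partners come next, with the HOMO of partner B at -5.6 eV at B3LYP-D3(BJ)/def2-SVP and the LUMO of partner A at -2.3 eV at B3LYP-D3(BJ)/def2-SVP. The gap from the HOMO of partner B to the LUMO of partner A at B3LYP-D3(BJ)/def2-SVP, 3.3 eV, is smaller than the gap from the HOMO of partner A to the LUMO of partner B at B3LYP-D3(BJ)/def2-SVP, 8.6 eV.

Now the energies. Energies are given in electronic energy at ωB97M-V/def2-TZVP//B3LYP-D3(BJ)/def2-SVP in the gas phase and a barrier is counted from the complex of the two partners, unless something else is named. For the step from end to end, the calculation arrives at a reaction energy that comes to -33.0 kcal/mol in electronic energy between the minima at the two ends of the path at ωB97M-V/def2-TZVP//B3LYP-D3(BJ)/def2-SVP in the gas phase. What does each partner pay to reach its saddle-point shape, and what comes back from their contact? The first bill is 16.4 kcal/mol of electronic energy to distort partner A into its transition-state shape at B3LYP-D3(BJ)/def2-SVP in the gas phase. The second is 13.5 kcal/mol of electronic energy to distort partner B into its transition-state shape at B3LYP-D3(BJ)/def2-SVP in the gas phase. Their contact brings an electronic interaction energy of -19.7 kcal/mol between the two distorted partners at the transition state at B3LYP-D3(BJ)/def2-SVP in the gas phase. Next, two continuum media. Going from the gas phase to the SMD (solvation model based on density) continuum model of toluene at B3LYP-D3(BJ)/def2-SVP, in electronic energy, moves the barrier, counted from the separated molecules, by 0.7 kcal/mol: the two values count as about the same. Going from the gas phase to a conductor-like polarizable continuum model of acetonitrile at B3LYP-D3(BJ)/def2-SVP, in electronic energy, moves the barrier, counted from the separated molecules, by 0.2 kcal/mol: the two values count as about the same.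

Last question: how high is the climb from the complex, level by level? On the geometries optimised at B3LYP-D3(BJ)/def2-SVP, the saddle point's and those of the minima on both sides, the barrier in electronic energy above the complex of the two partners in the gas phase comes to 14.9 kcal/mol at B3LYP-D3(BJ)/def2-SVP, 17.4 kcal/mol at B3LYP/6-31G(d), 18.6 kcal/mol at M06-2X/def2-TZVP, 19.8 kcal/mol at ωB97X-D/def2-TZVP and 19.7 kcal/mol at ωB97M-V/def2-TZVP. The blind forecast of 16.5 kcal/mol for the barrier in electronic energy above the complex of the two partners at ωB97M-V/def2-TZVP//B3LYP-D3(BJ)/def2-SVP in the gas phase lies 3.2 kcal/mol under the calculated value.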